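You asked: how high is the barrier of this step, when one saddle point can be quoted as several numbers?

Start with what is drawn. One molecule, `C[CH:9]=[C:7]=O`, carries a methyl group on its terminal carbon C9, and C9 is bonded to the central carbon C7. The other, `[O:5]=[C:8]=CF`, has its central carbon C8 bonded to the oxygen O5 and to a carbon that bears the fluorine. Two bonds form: C9-C8 and C7-O5. The product `C[C@@H:9]1[C:7](=O)[O:5]/[C:8]1=C\F` holds a four-membered ring. The carbon with the fluorine stays outside that ring, doubly bonded to C8. The step drawn here, read from left to right, is a [2+2] cycloaddition of two ketenes to a 4-alkylidene beta-lactone (the diketene type).

From these structures the forecaster reasoned that the methyl group should make C9 the better nucleophile. It thought the fluorine should make C8 the better electrophile. It reasoned that both groups should ease the barrier, but that bending two linear cumulenes would still cost energy. The forecaster reasoned that the new ring would give back a part of what the two new bonds gain. The forecaster expected the step to release energy on balance.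

Now we need a convention for the numbers: the level is ωB97M-V/def2-TZVP//B3LYP-D3(BJ)/def2-SVP in the gas phase and the energies are given in electronic energy, unless something else is named; a barrier is counted from the separated molecules. Begin with the bare saddle point, where the calculation arrives at a barrier in electronic energy above the separated molecules at ωB97M-V/def2-TZVP//B3LYP-D3(BJ)/def2-SVP in the gas phase that comes to 8.5 kcal/mol. The blind forecast of 23.0 kcal/mol for the barrier in electronic energy above the separated molecules at ωB97M-V/def2-TZVP//B3LYP-D3(BJ)/def2-SVP in the gas phase came out 14.5 kcal/mol too high.

Now we change the kind of energy, one term at a time. Zero-point energy is the vibrational energy a molecule keeps even in its lowest state. With that term included, next comes a barrier in electronic energy with zero-point energy above the separated molecules at ωB97M-V/def2-TZVP//B3LYP-D3(BJ)/def2-SVP in the gas phase that comes to 10.6 kcal/mol. Enthalpy is the following kind, with a barrier in enthalpy above the separated molecules at ωB97M-V/def2-TZVP//B3LYP-D3(BJ)/def2-SVP in the gas phase that comes to 9.6 kcal/mol. For free energy the calculation reports a barrier in free energy (harmonic, 1 atm) above the separated molecules at ωB97M-V/def2-TZVP//B3LYP-D3(BJ)/def2-SVP in the gas phase that comes to 23.3 kcal/mol. The treatment of the low modes is the next thing to vary, and it leaves us with a barrier in free energy (low modes after Grimme, 1 atm) above the separated molecules at ωB97M-V/def2-TZVP//B3LYP-D3(BJ)/def2-SVP in the gas phase that comes to 23.4 kcal/mol. The standard state comes last, and the harmonic treatment there has a barrier in free energy (harmonic, 1 M) above the separated molecules at ωB97M-V/def2-TZVP//B3LYP-D3(BJ)/def2-SVP in the gas phase that comes to 21.4 kcal/mol. The same saddle point with the other treatment stands at a barrier in free energy (low modes after Grimme, 1 M) above the separated molecules at ωB97M-V/def2-TZVP//B3LYP-D3(BJ)/def2-SVP in the gas phase that comes to 21.5 kcal/mol.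

The next question is where the count starts. From the second starting point the calculation has a barrier in electronic energy above the complex of the two partners at ωB97M-V/def2-TZVP//B3LYP-D3(BJ)/def2-SVP in the gas phase that comes to 11.3 kcal/mol. Its counterpart in the last kind of energy is a barrier in free energy (low modes after Grimme, 1 M) above the complex of the two partners at ωB97M-V/def2-TZVP//B3LYP-D3(BJ)/def2-SVP in the gas phase that comes to 15.4 kcal/mol. As for the distance between the two zeros, counted from the complex of the two partners the barrier in electronic energy at B3LYP-D3(BJ)/def2-SVP in the gas phase is 3.9 kcal/mol higher than counted from the separated molecules. Keep basis-set superposition in mind: with a double-zeta basis, partners that sit close use each other's basis functions, so the complex and the saddle point both come out a few kcal/mol too low relative to the separated molecules.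

Finally, we look at the step as a whole, which comes with a reaction energy of -41.6 kcal/mol in electronic energy between the separate, relaxed molecules of the two sides at ωB97M-V/def2-TZVP//B3LYP-D3(BJ)/def2-SVP in the gas phase. The blind forecast of -22.0 kcal/mol for the reaction energy in electronic energy between the separate, relaxed molecules of the two sides at ωB97M-V/def2-TZVP//B3LYP-D3(BJ)/def2-SVP in the gas phase came out 19.6 kcal/mol too high.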